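In `CC(=O)C[S:9][O:3][CH2:7][C:8]#[CH:1]>>CC(=O)C[S@:9]([CH:1]=[C:8]=[CH2:7])=[O:3]`, you have to make C1-S9 and break C7-O3. The step drawn here, read from left to right, is a [2,3]-sigmatropic rearrangement of a propargylic sulfenate to an allenyl sulfoxide. What do you have on the left? Start at the sulfur. S9 carries two single bonds: one to O3, and one to the methylene carbon of a substituent that runs on to a carbonyl group and a methyl group. That substituent stands on S9 on both sides of the arrow, and its own bonds stay as drawn. O3 has its second single bond to C7, a methylene carbon. C7 is joined by a single bond to C8, and C8 is joined by a triple bond to C1, which bears one hydrogen. So the linked atoms run S9, O3, C7, C8, C1, an open chain with S9 and C1 at its two ends.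

Where does the new bond go? It joins those two ends: C1-S9 forms, and at the saddle point the reacting atoms form a ring of five atoms. C7-O3 breaks in the same step. And the bonds in between? C8-C7 rises to a double bond, O3-S9 rises to a double bond, and C1-C8, a triple bond on the left, is a double bond on the right.

What does each reacting atom bear in the product? C1 has its hydrogen and S9, C8 has no substituent at all, and C7 is a methylene end. O3 is bound to S9 alone, and S9 holds O3, C1 and the substituent, drawn with one defined configuration. Geometries from B3LYP-D3(BJ)/def2-SVP; on them electronic energies in the gas phase, barriers from the reactant at its lowest located minimum. At M06-2X/def2-TZVP this step's barrier is 25.9 kcal/mol, at ωB97M-V/def2-TZVP 24.1 kcal/mol: a move by -1.8 kcal/mol. In its class, 66 steps computed alike, the same change comes to -1.8 kcal/mol in the median and to between -2.5 kcal/mol and -1.5 kcal/mol in eight of ten: this step lies inside that span. Add the class's median to a barrier at M06-2X/def2-TZVP: in eight of ten or more of these steps the sum lay within 0.7 kcal/mol of the barrier at ωB97M-V/def2-TZVP; on a next step of the class allow for as much. On this step itself 25.9 kcal/mol with the median added gives 24.1 kcal/mol, 0.0 kcal/mol from the 24.1 kcal/mol at ωB97M-V/def2-TZVP: within that allowance; without the median added the miss is 1.8 kcal/mol; this step is itself among the 66 steps counted.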